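Two reactions stand side by side here, the hydrogen member first and the methoxymethyl member second: `Cl[C:6]([CH:4]=[C:8]=[O:1])=[O:10].[CH2:9]=[O:5]>>Cl[C:6]1=[CH:4][C:8](=[O:1])[O:5][CH2:9][O:10]1` and `Cl[C:6]([CH:4]=[C:8]=[O:1])=[O:10].COC[CH:9]=[O:5]>>COC[C@H:9]1[O:10][C:6](Cl)=[CH:4][C:8](=[O:1])[O:5]1`. The two reactions shown share their class: either one, taken from left to right as drawn, is a [4+2] cycloaddition of an alpha-oxoketene with a carbonyl compound to a 1,3-dioxin-4-one.

Both members start from the same alpha-oxoketene, `Cl[C:6]([CH:4]=[C:8]=[O:1])=[O:10]`, in which C4 links the ketene carbon C8 to C6, the carbon that bears the chlorine and the carbonyl oxygen O10. Its partner on the left-hand side is a carbonyl compound with its double bond between C9 and O5: `[CH2:9]=[O:5]` in the hydrogen member and `COC[CH:9]=[O:5]` in the methoxymethyl member. The right-hand side of each reaction is one molecule, `Cl[C:6]1=[CH:4][C:8](=[O:1])[O:5][CH2:9][O:10]1` for the hydrogen member and `COC[C@H:9]1[O:10][C:6](Cl)=[CH:4][C:8](=[O:1])[O:5]1` for the methoxymethyl member, with a six-membered ring running through C6, C4, C8, O5, C9 and O10. In both reactions the new bonds are O10-C9 and C8-O5, and they close this ring. No bonded pair of atoms is separated outright: C9-O5, O10-C6 and C4-C8 each drop to a single bond, and C6-C4 rises to a double bond. The one change of group is on C9, which bears two hydrogens in the hydrogen member; in the methoxymethyl member, a methoxymethyl group replaces one of them. On the left-hand side this group sits on the carbonyl carbon of the partner, and on the right-hand side on the ring carbon between O5 and O10, so on both sides it stands on an atom whose bonds change.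

Only the level changes; the reaction energies stay electronic and in the gas phase; both reaction energies are defined alike: the difference between the separate, relaxed molecules of the two sides, with the left-hand side subtracted; two reaction energies within 1.0 kcal/mol of each other are too close to call; otherwise the more negative one is named as the lower; at neither level is a structure relaxed again: reactants and products stand as optimised at B3LYP-D3(BJ)/def2-SVP. The hydrogen member's reaction energy at B3LYP-D3(BJ)/def2-SVP amounts to -24.5 kcal/mol, the methoxymethyl member's to -23.0 kcal/mol: a difference of 1.5 kcal/mol, and the hydrogen member lies lower. The reaction energies at ωB97M-V/def2-TZVP are -25.1 kcal/mol (the hydrogen member) and -23.1 kcal/mol (the methoxymethyl member): the hydrogen member is lower in reaction energy by 2.0 kcal/mol. The difference, the methoxymethyl member's reaction energy less the hydrogen member's, is itself a reaction energy: that of a formal exchange, the methoxymethyl member's reaction run forwards and the hydrogen member's run backwards. The step from B3LYP-D3(BJ)/def2-SVP to ωB97M-V/def2-TZVP changes the reaction energy of the hydrogen member by -0.6 kcal/mol and that of the methoxymethyl member by -0.1 kcal/mol; the difference between the two changes by 0.5 kcal/mol, from +1.5 kcal/mol to +2.0 kcal/mol. For this class the count runs over 824 pairs, which draw on 468 reactions: this change of level shifts a reaction energy by 1.3 kcal/mol and the difference within a pair by 0.6 kcal/mol, median sizes; in eight pairs out of ten the difference changes by at most 1.4 kcal/mol; 551 pairs can be ranked at B3LYP-D3(BJ)/def2-SVP, and at ωB97M-V/def2-TZVP the ranking is unchanged in 472, reversed in 1 and lost, as too close, in 78; this pair is part of that count. In the case of one more pair from this class, estimate the difference at ωB97M-V/def2-TZVP by the one at B3LYP-D3(BJ)/def2-SVP; eight times out of ten the two lie within 1.4 kcal/mol; of the 551 ranked pairs the ranking survives in 472; for a single reaction energy the median shift is 1.3 kcal/mol, two times the difference's 0.6 kcal/mol or more; what is measured is the change of level, not the error of either level. For this pair the rule is off by 0.5 kcal/mol, a miss within the 1.4 kcal/mol that covers eight pairs in ten; and the hydrogen member keeps the lower reaction energy from B3LYP-D3(BJ)/def2-SVP to ωB97M-V/def2-TZVP.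

How often such an estimate holds was counted on some computed cases of the class; for further cases it may hold less often.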